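`Fc1c(F)c(F)c([N:7]=[N+:4]=[N-:1])c(F)c1F.C[C:6]#[CH:3]`

Two bonds have to be made: N7-C6 and N1-C3. The drawn structures mark these two as new, and nothing beyond the drawing is taken on trust yet. The whole step as drawn is `Fc1c(F)c(F)c([N:7]=[N+:4]=[N-:1])c(F)c1F.C[C:6]#[CH:3]>>C[c:6]1[n:7](-c2c(F)c(F)c(F)c(F)c2F)[n:4][n:1][cH:3]1`.

As drawn, from left to right, this step is a 1,3-dipolar cycloaddition of an azide to an alkyne.

Read the partners atom by atom. In `Fc1c(F)c(F)c([N:7]=[N+:4]=[N-:1])c(F)c1F` the chain N7, N4, N1 is drawn with two double bonds, N4 carrying the formal plus charge and N1 the formal minus charge. N7 is the nitrogen bonded to the benzene ring, and that ring carries five fluorine atoms. In `C[C:6]#[CH:3]` C6 and C3 are joined by the triple bond; C6 carries the methyl group and C3 carries the hydrogen. Check the labels once more: N7 and N1 are the two ends of the chain, and C6 and C3 are the two ends of the triple bond. So the labels pair the nitrogen on the benzene ring with the carbon on the methyl group, and the outer nitrogen N1 with the carbon that bears the hydrogen.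

The drawn product `C[c:6]1[n:7](-c2c(F)c(F)c(F)c(F)c2F)[n:4][n:1][cH:3]1` has a new ring of five atoms. In it N7 keeps the fluorinated benzene ring, C6 keeps the methyl group and C3 keeps its hydrogen. N4-N1 and C6-C3 both stand in that ring.

A drawing carries no energy, and the numbers need their terms. Here the level is B3LYP-D3(BJ)/def2-SVP in the gas phase, energies are told in electronic energy and a barrier is measured from the complex of the two partners, save where something else is named. The charges are IAO charges and the bond orders are of Wiberg's kind, in the IAO basis.

Where do N7 and C6 stand, and N1 and C3, on the way up? In the calculation, 25% of the way along the stretch of the path in which the bonds change, the electronic energy at B3LYP-D3(BJ)/def2-SVP in the gas phase lies 19.0 kcal/mol above the complex of the two partners; N7-C6 measures 2.33 Å (bond order 0.19), N1-C3 measures 2.12 Å (0.30).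

Where does the transition state lie? The calculation says that the transition state is reached at 29% of the stretch of the path in which the bonds change.

How high does it stand? The calculation arrives at a barrier that comes to 19.2 kcal/mol in electronic energy above the complex of the two partners at B3LYP-D3(BJ)/def2-SVP in the gas phase. Beside it stands a barrier that comes to 23.6 kcal/mol in electronic energy above the complex of the two partners at ωB97M-V/def2-TZVP//B3LYP-D3(BJ)/def2-SVP in the gas phase.

How far have the bond changes come there? Judged by how far the bond changes have come at the transition state, 22% on average (under 40% early, over 60% late), the transition state is early; the per cent of the stretch says where it lies on the way, which is another measure. The path runs in one stage.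

What do N7-C6 and N1-C3 show on the descent? On the computed path, 50% of the way along the stretch of the path in which the bonds change, the electronic energy at B3LYP-D3(BJ)/def2-SVP in the gas phase lies 10.5 kcal/mol above the complex of the two partners; N7-C6 measures 2.09 Å (bond order 0.48), N1-C3 measures 1.78 Å (0.72).

From the point at 50% of that stretch the energy has 73.0 kcal/mol yet to fall to the minimum at the product end of the path. The calculation assigns the step a reaction energy that comes to -62.5 kcal/mol in electronic energy between the minima at the two ends of the path at B3LYP-D3(BJ)/def2-SVP in the gas phase.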